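Look first at the groups beside each carbonyl carbon. In `c1nn2[C@@H](c3cc(c(Cl)cc3)Cl)[C:2]([C:8]([N:1]3[CH2:5]CC[C@H:4]3[c:7]3[nH:3]cn[n:6]3)=[O:9])=C(C)Nc2c1`, molecule A, C8 holds O9, the ring alkene carbon C2 and N1, and N1 belongs to a pyrrolidine ring. Its ring neighbours are unlike: C4 carries a triazole ring through C7, and C5 is a bare methylene group. In `[C:14](/[C:15](=[O:12])[N:11]1[CH2:10]CNC[CH2:13]1)(=C\c1cc(O)c(cc1)O[C@@H]1O[C@H]([C@H](C)O)[C@@H](O)[C@@H]1O)C`, molecule B, C15 holds O12, the alkene carbon C14 with its methyl group, and N11, and N11 belongs to a piperazine ring. Its ring neighbours C10 and C13 are both methylene groups, with no substituent on either.

What is alike at the moving part? The step, each time, is a turn about the bond from carbon to nitrogen in a tertiary amide. And what differs there? On the nitrogen side, molecule A brings a substituted pyrrolidine carbon, while molecule B brings a piperazine ring with identical flanks. On the carbon side, C2 sits in a ring, while C14 sits in an open chain that leads to an aryl ring. Now look further out. These molecules differ in more than the groups beside the axis. Molecule A carries a dichlorophenyl ring and a fused pyrazole ring, and molecule B a sugar ring joined through oxygen to its aryl ring. Both energies and geometries were taken from a neural network potential named OrbMol v2.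

Now follow molecule A through the turn. Which atom guards the carbonyl oxygen? The side of O9 of molecule A is held by C4 in the form it leaves and by C5 in the form it reaches. The dihedral angle O9-C8-N1-C5 of molecule A moves from about 160° through 59° at the saddle to about -5°, and the torsion angle O9-C8-N1-C4 of molecule A moves from about -5° through -58° at the saddle point to about 165°. At the transition state C4 and C5 of molecule A straddle the carbonyl plane and lean toward O9. What happens at the moving bond itself? C8-N1 of molecule A goes from 1.35 Å in the form it leaves to 1.44 Å in the transition structure and to 1.36 Å in the form it reaches. And at the nitrogen? At the saddle point the angle sum at N1 of molecule A comes to about 330°; it is 358° in the form it leaves and 359° in the form it reaches. Now look at the carbon side: C8-C2 of molecule A moves from 1.49 Å through 1.46 Å in the transition state to 1.50 Å. The group joined through C2-C8 of molecule A turns as well, and the group joined through C4-C7 of molecule A turns as well. The torsion N1-C4-C7-N6 of molecule A is about -110° in the form it leaves, -39° at the transition state and about -25° in the form it reaches. H3 sits on a triazole nitrogen. Where does it go? At the saddle point H3···O9 of molecule A comes to 5.3 Å; it is 2.1 Å in the form it leaves and 6.0 Å in the form it reaches. Gas-phase electronic energy is meant, measured from the first minimum. The path of this step crosses a saddle point 17.6 kcal/mol above the start for molecule A. Each barrier comes from one starting conformer only. Counted from the start, the final form of molecule A is 6.2 kcal/mol higher, which leaves a barrier of 11.4 kcal/mol for the way back of molecule A. The potential imitates ωB97M-V/def2-TZVPD.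

Turn now to molecule B. Which atoms swap? C10 and C13 of molecule B trade places: C10 is on the side of O12 in the form it leaves, C13 in the form it reaches. C15-N11 of molecule B goes from 1.36 Å in the form it leaves to 1.44 Å at the saddle point and to 1.37 Å in the form it reaches. A turn about C14-C15 of molecule B comes with the motion. Its energy path holds a climb of 12.4 kcal/mol to the saddle point for molecule B. The step of molecule B ends 1.0 kcal/mol above its start. One transition state was located per molecule, and others may exist. Which molecule climbs higher, then? Molecule A has the higher barrier, 5.2 kcal/mol above that of molecule B.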